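Which bonds change in the step below, and what does its barrier carry over to a next step of its class? On the left of `O=[S@:1](C1CCCC1)[O:7][CH2:3][CH:2]=[CH2:5]>>O=[S@@:1](C1CCCC1)([CH2:5][CH:2]=[CH2:3])=[O:7]`, S1 carries a cyclopentyl group, a doubly bonded oxygen and the singly bonded O7. O7 in turn carries the allyl chain: C3 is its methylene carbon next to oxygen, C2 bears one hydrogen, and C5 is the terminal methylene carbon, joined to C2 by the double bond. As drawn, from left to right, this step is a [2,3] rearrangement of an allyl sulfinate to an allyl sulfone. At the oxygen end of the chain, C3-O7 breaks. At the other end, C5-S1 forms, a new bond from the terminal carbon to sulfur. At the saddle point the reacting atoms S1, O7, C3, C2 and C5 form a ring of five atoms. In the product, C5-C2 drops to a single bond and C2-C3 rises to a double bond, which leaves C3 as the new terminal methylene carbon. O7-S1 rises to a double bond, and S1 now bears two doubly bonded oxygens, the cyclopentyl group and C5. Electronic energies in the gas phase, barriers from the reactant at its lowest located minimum; both levels on geometries from B3LYP-D3(BJ)/def2-SVP. -1.7 kcal/mol: by so much this step's barrier moves from B3LYP/def2-SVP, 37.0 kcal/mol, to B3LYP-D3(BJ)/def2-SVP, 35.3 kcal/mol. Its class, 38 steps computed alike, has a median of -1.1 kcal/mol for that change, with eight of ten from -2.2 kcal/mol to -0.3 kcal/mol: this step lies inside that span. What carries over to a next step computed alike is the barrier at B3LYP/def2-SVP plus the class's median, with an allowance of 1.1 kcal/mol, as an estimate of the barrier at B3LYP-D3(BJ)/def2-SVP: it held in eight of ten or more of these steps. With nothing added this step's barriers at B3LYP/def2-SVP and at B3LYP-D3(BJ)/def2-SVP lie 1.7 kcal/mol apart; the class's median added gives a sum of 35.9 kcal/mol, 0.6 kcal/mol away: within the allowance. The 38 steps counted do not include this step.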